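Start with the groups at the reacting atoms, and read them straight off the reaction as drawn: `C[CH:7]=[N+:3]=[N-:4].COC[C:1]#[N:8]>>COC[C:1]1=[N:8][N:4]=[N:3][C@H:7]1C`. What does C7 carry in the left-hand molecule? A methyl group and one hydrogen, and a double bond joins it to N3. N3 bears a formal positive charge, and N4, the terminal nitrogen, bears a formal negative charge; N4 carries no group at all. Now the partner: what sits on C1? A methoxymethyl group, and C1 carries no hydrogen. The atom next to C1 in that group is a methylene carbon, which leads on to an ether oxygen and from there to a methyl group. At the other end of the triple bond stands N8, with no substituent. So you have one methyl-bearing carbon on the one side and one nitrile carbon with a methoxymethyl group on the other.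

As drawn, from left to right, this step is a 1,3-dipolar cycloaddition of a diazo compound to a nitrile.

Which bonds form, then? Two of them. C7-C1 is a new bond between the carbon of the diazo compound and the nitrile carbon. N4-N8 is a new bond between the two terminal nitrogens. Does anything break? As drawn, no bond breaks. C7-N3 drops to a single bond. C1-N8, a triple bond on the left, stands as a double bond on the right.

What do you get? Walk round the product with your finger: C1 to N8, N8 to N4, N4 to N3, N3 to C7, and C7 back to C1. That is a ring of five atoms, and the drawing of the product carries no formal charges. C1 keeps its methoxymethyl group. C7 keeps its methyl group and its hydrogen, and it now has four different neighbours, drawn with a defined configuration. The two substituted carbons are neighbours in the ring, joined by C7-C1. At the saddle point, the reacting atoms C7, C1, N8, N4 and N3 form a ring of five atoms.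

Energies are electronic, at B3LYP-D3(BJ)/def2-SVP in the gas phase, counted from the complex of the two partners; how far a bond has come means the share made of its change in Wiberg bond order between the path's two ends. 17.0 kcal/mol up to the saddle point, -10.4 kcal/mol from end to end of the path. The saddle point has C7-C1 at 2.01 Å (bond order 0.42) and N4-N8 at 2.37 Å (bond order 0.25). On the mean the two forming bonds have come 33% of their way at the saddle point; the 53 steps of its class computed alike show a median of 33%, eight of ten between 28% and 37%: this step lies inside that span. Halved at the median of their reaction energies, -10.0 kcal/mol, these steps show a median of 31% at the saddle points of the more downhill half and of 36% in the other half: in this class the bonds have come less far at the saddle points of the more downhill steps; this step is of the more downhill half. Its class beside two others computed alike, in the order of their median reaction energies; each gives that median and the median of how far the bonds have come at the saddle points: 126 steps of the kind a 1,3-dipolar cycloaddition of an azomethine ylide to an alkyne: -67.5 kcal/mol, 21%; 75 steps of the kind a transfer of two hydrogens from formic acid to an imine, drawn as one step: -19.4 kcal/mol, 50%; this step's own class, 53 steps: -10.0 kcal/mol, 33%. Over the steps of this step's class the bond in C7-C1's place is the further along at the saddle point in 55 of every 100, the one in N4-N8's place in 0; in 45 the two are level or no call can be made; for this step no call can be made. In this step's class the bonds have come within 5 points of the class's median in eight of ten or more of the steps: so much to allow for on a next step of the class; less far the more downhill that next step is.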